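Reading the drawing before anything else: `c1ncc(cc1)-c1n[c:8](c(n(c1=O)CC(C)C)-c1c(F)cccc1F)[Cl:6].C1CC[NH:9]C1>>Fc1c(c(F)ccc1)-c1n(c(c(-c2cccnc2)n[c:8]1[NH+:9]1CCCC1)=O)CC(C)C.[Cl-:6]`. In the substrate, C8 belongs to a six-membered ring and carries Cl6. One ring neighbour of C8 is a nitrogen with no substituent. The other is a carbon bearing a phenyl ring with two fluorines. Further round the ring come a carbon with a pyridine ring, the carbonyl carbon, and a nitrogen with an isobutyl group. N9 is the ring nitrogen of the pyrrolidine and has one hydrogen. C8-N9 forms and C8-Cl6 breaks. In the product, N9 keeps that hydrogen and has a positive formal charge, and chloride stands alone.

What happens here is an attack of a neutral amine on a chlorine-bearing heteroaryl carbon.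

How high is the barrier of this step? One saddle point can be quoted as several numbers, so which kind of energy is meant, and from which zero is it counted?

First to fix is the setting: gas-phase electronic energy, with barriers measured from the isolated molecules, unless noted. A neural network potential named OrbMol v2 provided both energies and geometries.

The calculation gives a 29.4 kcal/mol barrier in electronic energy above the separate molecules. The barrier is that of a single starting conformer.

Now the kind of energy: what becomes of that number with free energy in place of the bare electronic energy? The low-mode treatment after Grimme gives each vibration an entropy between that of a harmonic oscillator and that of a free rotor, nearer the rotor the softer the vibration, and keeps zero-point energy and enthalpy harmonic. In free energy (298 K, 1 atm, low modes after Grimme), the barrier counted from the separate molecules stands 14.8 kcal/mol above its value in electronic energy. The step then stands at a 44.2 kcal/mol barrier in free energy above the separate molecules.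

From where is the count made? Two partners offer two zeros: the molecules apart, or the pair held in contact. From the complex of both partners the electronic barrier is 9.3 kcal/mol higher than from the separated molecules. This step shows a 38.7 kcal/mol barrier in electronic energy above the partners' complex. Beside it stands a 40.1 kcal/mol barrier in free energy above the two partners' complex.

Last, the product side. This step has a -12.9 kcal/mol reaction energy in electronic energy between the minima at either end, with the products together as an ion pair (the zero here is the complex, not the separate molecules). The potential aims to copy ωB97M-V with def2-TZVPD. One shift fitted to DFT on like steps lowered the energy of the saddle point by three tenths of a kcal/mol.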